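`F[C:7](F)(F)[N+:9]#[C-:1]`

The bonds at issue are C7-C1 and C7-N9, and the reaction as drawn names them: `F[C:7](F)(F)[N+:9]#[C-:1]>>F[C:7](F)(F)[C:1]#[N:9]`. Read from left to right, C7-C1 forms and C7-N9 breaks. In the reactant `[C-:1]#[N+:9][C:7](F)(F)F` the trifluoromethyl group stands on N9, and the chain of heavy atoms runs from C7 through N9 to C1. N9 bears a formal positive charge and C1 a formal negative charge, and C1 is terminal, bonded to N9 alone. In the product `[N:9]#[C:1][C:7](F)(F)F` the trifluoromethyl group stands on C1, the chain runs from C7 through C1 to N9, N9 is terminal, and neither atom bears a formal charge. The two structures hold the same atoms, so the step is an isomerisation: nothing enters and nothing leaves. C1 and N9 are joined by a triple bond in both drawings, and the three carbon-fluorine bonds at C7 are drawn on both sides. What changes place is C7 with its fluorine atoms: it leaves N9 and attaches to C1, the neighbouring atom. Every change of partner as drawn is centred on C7, and N9 and C1 exchange their roles as inner and terminal atoms of the chain. One bond forms and one breaks, both at C7. How high is the saddle point between these two structures, and how far does that height differ from one setting to another? No structure was relaxed in a solvent: each number there rests on single points at the gas-phase geometries and is set against the gas phase; energies are electronic, at B3LYP-D3(BJ)/def2-SVP, the barrier counted from the minimum at the reactant end of the path; 0.5 kcal/mol or less counts as about the same. The calculation finds a barrier of 54.0 kcal/mol in the gas phase for this migration. The conductor-like model raises the barrier by 0.4 kcal/mol in acetonitrile and raises it by 0.2 kcal/mol in toluene: both count as about the same as in the gas phase. SMD lowers the barrier by 0.2 kcal/mol in acetonitrile and lowers it by 0.2 kcal/mol in toluene: both count as about the same as in the gas phase. For acetonitrile SMD leaves the barrier 0.6 kcal/mol below the conductor-like model's, the larger of the two gaps between the models. By charge is meant the IAO charge. As drawn in the reactant, C7 is the carbon of the trifluoromethyl group, N9 the nitrogen and C1 the terminal carbon of the isocyano group, and at these atoms C7-N9 breaks and C7-C1 forms. Signs aside, the labelled atoms bear about as much charge at the transition state as at the reactant end of the path. In every 100 steps computed alike whose labelled atoms bear about as much charge, signs aside, at the transition state, acetonitrile in the conductor-like model lowers the barrier in 51, raises it in 16 and leaves it about the same in 33: this step belongs to the 33 with about the same barrier; in SMD acetonitrile leaves this step's barrier about the same.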